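The present case sets two computed reactions beside each other, the first reaction `C=[CH:11][CH2:6][CH:12](N)[NH2:8]>>N[CH:12]=[CH2:6].C=[CH:11][NH2:8]` and the second reaction `C[NH:10][O:7][CH:1](O)[CH2:4]O>>C/[N:10]=[O+:7]\[CH-:1]O.O[CH3:4]`. Each drawing repays a reading atom by atom, and the two are taken in turn.

The first reaction begins from an open chain of four carbons. At one end stands a terminal double bond, between an unlabelled methylene carbon and C11. C11 is joined to the methylene carbon C6, and C6 to C12, the far end of the chain. C12 bears two amino groups. N8 belongs to one of them; the other amino group carries no label and stays on C12 from start to end. N8 and C11 are separated in the reactant: C12 and C6 lie between them.

Read across the arrow, N8-C11 forms, a new bond between that amino nitrogen and the vinyl carbon. C6-C11 breaks, and the chain is cut at its central bond. N8-C12 breaks, and the amino group leaves the carbon that bore it. C12-C6 rises to a double bond. The net change carries N8 from C12 to C11. C12, C6, C11 and N8 are the reacting atoms, and at the transition state they form a ring of four atoms. The hydrogens sit on carbon and on the amino nitrogens, and every one of them stays on the atom that bears it at the start. The product that contains C12 and C6 is a vinyl group with the unlabelled amino group on C12. The product that contains C11 and N8 has the same structure, with N8 as its amino nitrogen and the old terminal double bond still in place.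

Each barrier is counted from the minimum at the reactant end of the path; all stand at ωB97M-V/def2-TZVP on geometries from B3LYP-D3(BJ)/def2-SVP in the gas phase. Temperature 298.15 K; zero-point and thermal terms from a frequency calculation at B3LYP-D3(BJ)/def2-SVP. The barrier of the first reaction, kind by kind, in kcal/mol: 78.1 (electronic energy), 75.5 (with zero-point energy), 75.1 (enthalpy), 76.3 (free energy, harmonic, 1 atm), 76.0 (free energy, low modes after Grimme, 1 M).

The second reaction begins from a chain of another make, one that runs through nitrogen and oxygen. A methyl group stands on N10, and N10 also carries H10. N10 is bonded to O7, and O7 to C1, which places the nitrogen-oxygen link inside the chain. C1 bears a hydroxyl group and is bonded to C4, a methylene carbon with a hydroxyl group of its own. Read along the chain, N10, O7 and C1 lie between H10 and C4.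

H10 is the atom to watch. C4-H10 forms, a new bond from the methylene carbon to the hydrogen that starts on nitrogen. C1-C4 breaks, and the carbon-carbon link of the chain is cut. N10-H10 breaks in the same step. C4 departs with its hydroxyl group and with H10 added, and the product that contains C4 is methanol. The other product keeps the methyl group, N10, O7, C1 and the hydroxyl group on C1. It is drawn with a double bond between nitrogen and oxygen, a formal positive charge on O7 and a formal negative charge on C1, while the reactant is drawn neutral. The remaining hydrogens, on the methyl group, on C1, on C4 and on the hydroxyl oxygens, stay on the atoms that bear them at the start.

The barrier of the second reaction, kind by kind, in kcal/mol: 79.8 (electronic energy), 74.3 (with zero-point energy), 74.3 (enthalpy), 74.2 (free energy, harmonic, 1 atm), 74.1 (free energy, low modes after Grimme, 1 M). Moving the standard state from 1 atm to 1 M leaves both free-energy barriers as they are: in each reaction one species goes in and one saddle point comes out. What is left of the last step once the standard state is set aside, -0.3 in the first reaction and -0.1 kcal/mol in the second, is the low modes' treatment after Grimme.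

Both drawings start from an open chain, and each cuts a carbon-carbon bond inside it. The atom that crosses over is a nitrogen in the first reaction and a hydrogen in the second, and in each it lands on a carbon at one end of the carbon-carbon bond that breaks. The chain of the first reaction carries amino groups and a carbon-carbon double bond; the chain of the second carries nitrogen and oxygen, and its carbon-carbon bonds are all single. The products of the first reaction are drawn neutral, while a product of the second bears separated formal charges. Side by side, in the second reaction a hydrogen is among the atoms whose bonds form or break, in the first reaction none is; both start from one molecule and end as more than one; the two are paired because their electronic barriers lie within 5.0 kcal/mol, their heavy atoms within three, they share no molecule and are not of one class.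

In electronic energy the second reaction's barrier is the higher by 1.7 kcal/mol; in free energy (low modes after Grimme, 1 M) the first reaction's is, by 1.9 kcal/mol: the order has turned round. Step by step, the first reaction's barrier less the second's changes by +2.9 with zero-point energy, by -0.4 on the way to enthalpy, by +1.3 on the way to free energy and by -0.2 kcal/mol in the last step; a plus raises the first reaction's barrier against the second's. The largest of the four parts is that of zero-point energy; among pairs of this kind (a hydrogen at the changing bonds in one reaction alone; both from one molecule to more than one) chosen as this one is, computed alike, in which one step leads at all, it is that step in 81 of every 100. Adding zero-point energy moves the second reaction's barrier by -5.5 and the first reaction's by -2.6 kcal/mol: the second reaction's step is the lower.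

The bond N10-H10 that breaks in the second reaction sits at the nitrogen end of the chain, on the atom that also carries the methyl group and the link to O7. Counted off the drawings, the first reaction has ten bonds to hydrogen at its start and the second nine. Above 2,500 cm-1 the first reaction has ten modes in the reactant and ten at the saddle point, the second nine and eight; in both the first count equals the number of bonds to hydrogen atoms; in the second reaction one bond to hydrogen breaks, N10-H10, and one such mode is missing at the saddle point; in the first reaction none breaks and none is missing. The modes above 2,500 cm-1 move the first reaction's barrier by +0.3 and the second's by -5.1 kcal/mol: the second reaction's part is the lower; all other modes together move the first's by -2.9 and the second's by -0.4 kcal/mol. In this pair, as in 82 of 100 of its kind, the lower zero-point step is that of the reaction with a hydrogen among the atoms whose bonds form or break; here every pair of the kind is counted, whichever step leads, and only the two zero-point steps are compared. Stretches of bonds to hydrogen make up the modes above 2,500 cm-1; the second reaction's saddle point has one such stretch fewer than the reactant, that of the bond to hydrogen that breaks, and that stretch's zero-point energy comes off the barrier; all other modes together close again 2.5 kcal/mol of the gap of 5.4 kcal/mol that the modes above 2,500 cm-1 put between the two zero-point steps.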